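Trust nothing yet but the drawing. One molecule is `CC[N+:9](=[CH2:3])[O-:1]`. Its nitrogen, N9, stands in the middle: it carries an ethyl group and the positive formal charge, and it is bonded to both O1, which carries the negative formal charge, and C3, a methylene end with two hydrogens. The other molecule is `C/[CH:2]=[CH:5]\C1OCCO1`. Its double bond joins C2 and C5, and the two ends differ: C2 bears a methyl group, while C5 bears a five-membered ring holding two oxygen atoms. Those two oxygens sit one carbon away from C5, and neither takes part in any bond drawn as changing. Each of C2 and C5 also carries one hydrogen. The alkene is drawn cis. The whole change, as drawn, is `CC[N+:9](=[CH2:3])[O-:1].C/[CH:2]=[CH:5]\C1OCCO1>>CC[N:9]1[CH2:3][C@H:5](C2OCCO2)[C@H:2](C)[O:1]1`. As drawn, from left to right, this step is a 1,3-dipolar cycloaddition of a nitrone to an alkene.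

Check the right-hand side before believing it. The labels fix the pairing of the ends: C3 is now joined to C5 and O1 to C2, so a ring closes. That new ring has five members. Two bonds form, C3-C5 and O1-C2. C3-N9 drops to a single bond, and so does C5-C2. N9-O1 is drawn single on both sides. N9 keeps its ethyl group, the methyl group stays on C2, and the oxygen-bearing ring stays on C5.

The drawing ends there; for anything beyond it, only the calculation can speak. The level is B3LYP-D3(BJ)/def2-SVP in the gas phase, the energies are given in electronic energy and a barrier is counted from the complex of the two partners, unless something else is named. Bond orders are Wiberg bond orders in the IAO basis.

Where, then, does the transition state lie? The transition state comes at 50% of the stretch of the path in which the bonds change. And what do C3-C5 and O1-C2 look like at that place? 50% of the way along the stretch of the path in which the bonds change, the electronic energy at B3LYP-D3(BJ)/def2-SVP in the gas phase lies 13.4 kcal/mol above the complex of the two partners; C3-C5 measures 2.18 Å (bond order 0.37), O1-C2 measures 2.14 Å (0.33). How high is that barrier, really? The calculation arrives at a barrier that comes to 13.4 kcal/mol above the complex of the two partners, in electronic energy at B3LYP-D3(BJ)/def2-SVP in the gas phase. Beside it stands a barrier that comes to 15.8 kcal/mol above the complex of the two partners, in electronic energy at ωB97M-V/def2-TZVP//B3LYP-D3(BJ)/def2-SVP in the gas phase. Is this transition state early or late? Early or late is judged here by the bond orders: on average the two forming bonds have come 37% of their way at the transition state (early under 40%, late over 60%), which makes it early; the place on the way, in per cent of the stretch, is a second measure.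

What do C3-C5 and O1-C2 measure further along? 100% of the way along the stretch of the path in which the bonds change, the electronic energy at B3LYP-D3(BJ)/def2-SVP in the gas phase lies 19.1 kcal/mol below the complex of the two partners; C3-C5 measures 1.58 Å (bond order 0.95), O1-C2 measures 1.58 Å (0.86). The path goes on beyond the point at 100% of that stretch: the energy there is still 6.1 kcal/mol above the minimum at the product end of the path. The step carries a reaction energy of -25.2 kcal/mol between the minima at the two ends of the path, in electronic energy at B3LYP-D3(BJ)/def2-SVP in the gas phase.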